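`[CH:8]#[N+:7][S-:5].CC[C:1](C(C)(C)C)=[O:3]`

Look at the carbonyl carbon C1 of the ketone `CC[C:1](C(C)(C)C)=[O:3]`: which groups sit on it? An ethyl group and a tert-butyl group, with O3 as the carbonyl oxygen. Now take the other partner, `[CH:8]#[N+:7][S-:5]`. At one end, C8 carries a single hydrogen and is triple-bonded to N7, which bears the formal plus charge; at the other end, S5 bears the formal minus charge. You can read the whole step as drawn: `[CH:8]#[N+:7][S-:5].CC[C:1](C(C)(C)C)=[O:3]>>CC[C@@:1]1(C(C)(C)C)[CH:8]=[N:7][S:5][O:3]1`.

The step drawn here, read from left to right, is a 1,3-dipolar cycloaddition of a nitrile sulfide to a carbonyl group. This way round is one of two ways in which these two partners could add; calculation alone does not settle which way such partners take in an experiment.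

What is new on the product side, `CC[C@@:1]1(C(C)(C)C)[CH:8]=[N:7][S:5][O:3]1`? Two bonds. C8-C1 forms, joining the carbon end of the nitrile sulfide to the carbonyl carbon. S5-O3 forms, joining the sulfur end to the carbonyl oxygen. And what is gone? No bond breaks as drawn, but two multiple bonds are reduced: C8-N7 drops to a double bond, and C1-O3 drops to a single bond. The product has a five-membered ring. Which double bond does that ring hold? The one between C8 and N7, and O3 now links C1 to S5. What has become of the formal charges on N7 and S5? The product is drawn with none. And C1? It is a stereocentre now, drawn in one configuration.

Geometries, harmonic frequencies and energies are all computed at B3LYP-D3(BJ)/def2-SVP in the gas phase; throughout this class two molecules become one; for both reaction energies the reactant side's energy is taken off the product side's: a difference between the separate, relaxed molecules of the two sides. This step's reaction energy is -14.3 kcal/mol in electronic energy and -10.3 kcal/mol with zero-point energy: a correction of +4.0 kcal/mol. Zero-point energy is what vibrations hold even at absolute zero; one molecule made from two has more vibrations than the two had together. Leaving the class aside and counting all 22,029 computed steps in which two molecules become one, none larger than 28 non-hydrogen atoms, around a median of +4.5 kcal/mol, four in five of the corrections lie from +3.4 kcal/mol to +5.6 kcal/mol; for a step whose class is not counted, that gives: electronic reaction energy plus 4.5 kcal/mol, margin 1.1 kcal/mol. That count is mostly of cycloadditions, though, and a whole class of any kind can lie outside its margin. In this class by itself 63 steps are counted: a median correction of +3.7 kcal/mol, with four in five from +3.1 kcal/mol to +4.6 kcal/mol; this step lies inside that range. With the class known, add 3.7 kcal/mol to a further step's electronic reaction energy to get the one with zero-point energy, with a margin of 0.9 kcal/mol, that range's farthest reach from its median; such a margin covers the correction alone and says nothing of how accurate either reaction energy is. Worked on this step, the rule by the count of molecules gives -9.8 kcal/mol; computed: -10.3 kcal/mol; 0.5 kcal/mol apart, inside the count's margin of 1.1 kcal/mol. With the class's median instead, -14.3 kcal/mol plus 3.7 kcal/mol makes -10.6 kcal/mol, 0.3 kcal/mol away from the computed -10.3 kcal/mol, inside the class's margin of 0.9 kcal/mol; here the class's rule comes nearer. With the geometries unchanged, a better level, ωB97M-V/def2-TZVP, gives this step an electronic reaction energy of -24.8 kcal/mol.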